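Let us put the step on the board: `COC(OC)[S@@:3](=[O:8])[S:9][CH:6]1CCCC1>>COC(OC)[S:3][OH:8].C1CC[C:6](=[S:9])C1`. H6-O8 forms, H6-C6 breaks and S9-S3 breaks. C6-S9 rises to a double bond, and S3-O8 drops to a single bond. C6 is a member of a ring of five carbons, and S3 carries the carbon with the two methoxy groups. H6 has to travel from C6 to O8, and the reacting atoms S3, O8, H6, C6 and S9 form a ring of five atoms at the transition state.

The step drawn here, read from left to right, is a syn elimination of a thiosulfinate over five centres, giving a thiocarbonyl compound and a sulfenic acid.

How high is the saddle point on this path? Which number do we mean when we say "the barrier"? And how far does that number move when we change the kind of energy or the level?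

Let us fix our convention: unless something else is named, an energy here is an electronic energy at ωB97M-V/def2-TZVP on geometries from B3LYP-D3(BJ)/def2-SVP in the gas phase and a barrier is counted from the reactant at its lowest located minimum. The calculation puts the saddle point at a 26.9 kcal/mol barrier in electronic energy above the reactant at its lowest located minimum at ωB97M-V/def2-TZVP//B3LYP-D3(BJ)/def2-SVP in the gas phase.

Now we walk through the kinds of energy, keeping that saddle point. With zero-point energy included, we have a 23.5 kcal/mol barrier in electronic energy with zero-point energy above the reactant at its lowest located minimum at ωB97M-V/def2-TZVP//B3LYP-D3(BJ)/def2-SVP in the gas phase. Enthalpy gives a 23.1 kcal/mol barrier in enthalpy above the reactant at its lowest located minimum at ωB97M-V/def2-TZVP//B3LYP-D3(BJ)/def2-SVP in the gas phase. For free energy, we write down a 24.7 kcal/mol barrier in free energy (harmonic, 1 atm) above the reactant at its lowest located minimum at ωB97M-V/def2-TZVP//B3LYP-D3(BJ)/def2-SVP in the gas phase.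

The soft vibrations need a word. In the treatment of low modes after Grimme, each vibration's entropy lies between that of a harmonic oscillator and that of a free rotor, the softer vibrations sitting closer to the rotor, while zero-point energy and enthalpy stay harmonic.

That treatment gives a 24.1 kcal/mol barrier in free energy (low modes after Grimme, 1 atm) above the reactant at its lowest located minimum at ωB97M-V/def2-TZVP//B3LYP-D3(BJ)/def2-SVP in the gas phase. With the standard state changed as well, we arrive at a 24.1 kcal/mol barrier in free energy (low modes after Grimme, 1 M) above the reactant at its lowest located minimum at ωB97M-V/def2-TZVP//B3LYP-D3(BJ)/def2-SVP in the gas phase.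

Next we leave the geometries alone and change the level of theory. On the geometries optimised at B3LYP-D3(BJ)/def2-SVP, the saddle point's and those of the minima on both sides, the barrier in electronic energy above the reactant at its lowest located minimum in the gas phase comes to 14.6 kcal/mol at B3LYP-D3(BJ)/def2-SVP, 19.3 kcal/mol at B3LYP/6-31G(d), 24.8 kcal/mol at M06-2X/def2-TZVP, 20.9 kcal/mol at ωB97X-D/6-311+G(d,p) and 26.9 kcal/mol at ωB97M-V/def2-TZVP. Let us take the shifts one at a time against the level of the geometries. In electronic energy in the gas phase, the change from B3LYP-D3(BJ)/def2-SVP to B3LYP/6-31G(d)//B3LYP-D3(BJ)/def2-SVP raises the barrier, counted from the reactant at its lowest located minimum, by 4.7 kcal/mol. Next, in electronic energy in the gas phase, the change from B3LYP-D3(BJ)/def2-SVP to ωB97X-D/6-311+G(d,p)//B3LYP-D3(BJ)/def2-SVP raises the barrier, counted from the reactant at its lowest located minimum, by 6.3 kcal/mol. Then, in electronic energy in the gas phase, the change from B3LYP-D3(BJ)/def2-SVP to M06-2X/def2-TZVP//B3LYP-D3(BJ)/def2-SVP raises the barrier, counted from the reactant at its lowest located minimum, by 10.2 kcal/mol.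

Where does the step lead?

We get a reaction energy of 4.9 kcal/mol in electronic energy between the minima at the two ends of the path at ωB97M-V/def2-TZVP//B3LYP-D3(BJ)/def2-SVP in the gas phase. We also get a reaction energy of -2.6 kcal/mol in electronic energy between the minima at the two ends of the path at B3LYP-D3(BJ)/def2-SVP in the gas phase.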